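In the reactant `CC([N:3]=[O:4])[CH:7]([OH:1])[O:5]C`, the carbon C7 carries three things that matter: a hydroxyl group, O1 with its hydrogen H1; a methoxy group bound through O5; and the neighbouring carbon, which bears a methyl group and the nitroso group N3-O4. In the product `CC([N:3]([OH:4])[O:5]C)[CH:7]=[O:1]`, the methoxy oxygen sits on nitrogen, the hydrogen sits on O4, and C7 is an aldehyde carbon.

The bookkeeping of bonds can be read directly from the two drawings. O5-N3 forms and C7-O5 breaks, so the methoxy group migrates from carbon to nitrogen. O4-H1 forms and O1-H1 breaks, so the hydrogen passes from the hydroxyl oxygen to the nitroso oxygen. N3-O4 drops to a single bond, and C7-O1 rises to a double bond. At the saddle point the reacting atoms form a ring of six atoms. All of this takes place in one step of the calculated path.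

The saddle point and the minima on both sides of it were optimised at B3LYP-D3(BJ)/def2-SVP in the gas phase; the other levels considered enter as single points on those geometries. Two questions are open for this case. How high is the barrier for a step that exchanges four bonds? And how much does that number move when the level is changed while the geometries are kept?

A convention is needed at this point: what follows is electronic energy at B3LYP-D3(BJ)/def2-SVP in the gas phase wherever nothing else is named, with each barrier counted from the minimum at the reactant end of the path. For the barrier, the calculation gives the following comparison: on the geometries optimised at B3LYP-D3(BJ)/def2-SVP, the saddle point's and those of the minima on both sides, the barrier in electronic energy above the minimum at the reactant end of the path in the gas phase comes to 43.3 kcal/mol at B3LYP/def2-SVP, 50.4 kcal/mol at ωB97M-V/def2-TZVP and 43.2 kcal/mol at B3LYP-D3(BJ)/def2-SVP.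

The reaction energies belong in a paragraph of their own. With the functional that lacks the dispersion term, the calculation gives a reaction energy of 9.4 kcal/mol in electronic energy between the minima at the two ends of the path at B3LYP/def2-SVP//B3LYP-D3(BJ)/def2-SVP in the gas phase. The geometry's own level yields a reaction energy of 10.3 kcal/mol in electronic energy between the minima at the two ends of the path at B3LYP-D3(BJ)/def2-SVP in the gas phase. The third level yields a reaction energy of 11.2 kcal/mol in electronic energy between the minima at the two ends of the path at ωB97M-V/def2-TZVP//B3LYP-D3(BJ)/def2-SVP in the gas phase.

There remain the shifts of the barrier against the geometry's own level, taken in the same order. As for the dispersion correction, at B3LYP-D3(BJ)/def2-SVP, in electronic energy, the D3(BJ) dispersion term moves the barrier, counted from the minimum at the reactant end of the path, by 0.2 kcal/mol, which counts as about the same. For the other functional with its own basis set, the calculation finds that going from B3LYP-D3(BJ)/def2-SVP to ωB97M-V/def2-TZVP//B3LYP-D3(BJ)/def2-SVP, in electronic energy in the gas phase, raises the barrier, counted from the minimum at the reactant end of the path, by 7.2 kcal/mol.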